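When someone quotes "the barrier" of a step like this one, which number is that?

Good question, and the structures come before any number. Here is the step: `CC[C@:2]1(C)[CH2:8][N:5]1[N:9]=O>>CC[C:2](C)=[CH2:8].O=[N+:9]=[N-:5]`. C2 carries a methyl group and an ethyl group, C8 is a methylene end, and both carbons are bonded to N5. N5 in turn carries the nitroso group through N9. The reactant as drawn holds a three-membered ring of two carbons and one nitrogen. On the right-hand side, C2-N5 and C8-N5 are gone, and C2-C8 rises to a double bond. N5-N9 also rises to a double bond. N5 ends as a terminal nitrogen with a formal negative charge, bonded to N9 alone, and N9 bears the formal positive charge and keeps its oxygen.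

As drawn, from left to right, this step is a cheletropic loss of nitrous oxide from an N-nitrosoaziridine.

Three things are open now. How high is the saddle point between these two ends? How far does that number move when the same geometries are treated by other methods? And what happens to it when the molecule is surrounded by a continuum medium?

One saddle point can carry several correct numbers, and each of them belongs to a stated convention. For this discussion, the level is ωB97M-V/def2-TZVP//B3LYP-D3(BJ)/def2-SVP in the gas phase and the energies are given in electronic energy, unless something else is named; a barrier is counted from the reactant at its lowest located minimum. On that footing, the step has a barrier of 25.1 kcal/mol in electronic energy above the reactant at its lowest located minimum at ωB97M-V/def2-TZVP//B3LYP-D3(BJ)/def2-SVP in the gas phase.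

Now keep the structures exactly as they are and change only the method that supplies the energy. With the saddle point and the minima on both sides kept as optimised at B3LYP-D3(BJ)/def2-SVP, the barrier in electronic energy above the reactant at its lowest located minimum in the gas phase comes to 22.0 kcal/mol at B3LYP-D3(BJ)/def2-SVP, 19.6 kcal/mol at B3LYP/6-31G(d), 27.4 kcal/mol at M06-2X/6-31G(d), 23.3 kcal/mol at PBE0-D3(BJ)/def2-TZVP and 25.1 kcal/mol at ωB97M-V/def2-TZVP.

You can also read those values as shifts, with the method that produced the geometries as the reference. Taking the methods one at a time, set against B3LYP-D3(BJ)/def2-SVP, B3LYP/6-31G(d)//B3LYP-D3(BJ)/def2-SVP lowers the barrier, counted from the reactant at its lowest located minimum, by 2.4 kcal/mol, both in electronic energy in the gas phase. For the next one, set against B3LYP-D3(BJ)/def2-SVP, M06-2X/6-31G(d)//B3LYP-D3(BJ)/def2-SVP raises the barrier, counted from the reactant at its lowest located minimum, by 5.4 kcal/mol, both in electronic energy in the gas phase. For the third, set against B3LYP-D3(BJ)/def2-SVP, PBE0-D3(BJ)/def2-TZVP//B3LYP-D3(BJ)/def2-SVP raises the barrier, counted from the reactant at its lowest located minimum, by 1.3 kcal/mol, both in electronic energy in the gas phase.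

The medium is the last question. There are two solvents here, each treated with two continuum models. With the first solvent, going from the gas phase to a conductor-like polarizable continuum model of acetonitrile at B3LYP-D3(BJ)/def2-SVP, in electronic energy, lowers the barrier, counted from the reactant at its lowest located minimum, by 3.5 kcal/mol. Its second model tells us that going from the gas phase to the SMD (solvation model based on density) continuum model of acetonitrile at B3LYP-D3(BJ)/def2-SVP, in electronic energy, lowers the barrier, counted from the reactant at its lowest located minimum, by 3.1 kcal/mol. With the other solvent, going from the gas phase to a conductor-like polarizable continuum model of toluene at B3LYP-D3(BJ)/def2-SVP, in electronic energy, lowers the barrier, counted from the reactant at its lowest located minimum, by 1.7 kcal/mol. Its second model tells us that going from the gas phase to the SMD (solvation model based on density) continuum model of toluene at B3LYP-D3(BJ)/def2-SVP, in electronic energy, moves the barrier, counted from the reactant at its lowest located minimum, by 0.8 kcal/mol, which counts as about the same.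

That leaves the place where the step leads, the alkene and the nitrous oxide on the right-hand side.

The step has a reaction energy in electronic energy between the minima at the two ends of the path at B3LYP-D3(BJ)/def2-SVP in the gas phase that comes to -25.3 kcal/mol.

The path has a reaction energy in electronic energy between the minima at the two ends of the path at ωB97M-V/def2-TZVP//B3LYP-D3(BJ)/def2-SVP in the gas phase that comes to -22.7 kcal/mol.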